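The bonds to be made and broken are read from the two sides of `FC(F)(F)c1ccc([C@@H:2]2[CH:4]=[CH:1][CH2:8]2)cc1>>FC(F)(F)c1ccc(/[CH:2]=[CH:4]/[CH:1]=[CH2:8])cc1`. C2-C8 breaks. C2-C4 rises to a double bond, C1-C8 rises to a double bond, and C4-C1 drops to a single bond. No pair of atoms that stands unbonded in the reactant is bonded in the product, so no new link joins two atoms; one link of the skeleton is cut and three others change their order. Counted as electron pairs, the pair of the C2-C8 bond and one pair of the C4-C1 double bond become the added pairs of C2-C4 and C1-C8.

The reactant is a cyclobutene: a four-membered ring in which C2 is bonded to C4 and C8, C4 is doubly bonded to C1, and C1 is bonded to C8. C8 is the methylene carbon of the ring. C2 carries one hydrogen and a phenyl ring, and that phenyl ring bears the trifluoromethyl group in the para position. C2 is also the one stereocentre of the reactant as drawn. In the product C2 is doubly bonded, so that stereocentre is gone. The four carbons now form an open chain, C2, C4, C1, C8, with the phenyl ring on C2 at one end and a methylene end at C8. The double bond C2-C4 is drawn trans, and the single bond C4-C1 joins the two double bonds of the diene. No hydrogen changes its carbon: C2, C4 and C1 each keep one, and C8 keeps two. The phenyl ring and the trifluoromethyl group are drawn alike on both sides, and neither structure bears a formal charge. Reactant and product are therefore isomers: one molecule goes in and one comes out. The question for the calculation is how high the saddle point between them stands.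

Each number in a solvent rests on single points at the gas-phase geometries, in electronic energy at B3LYP-D3(BJ)/def2-SVP, and is set against the gas phase; the barrier is counted from the minimum at the reactant end of the path; up to 0.5 kcal/mol counts as about the same. For this ring opening the calculation finds a barrier of 27.7 kcal/mol in the gas phase. Acetonitrile lowers the barrier by 0.1 kcal/mol in the conductor-like model and raises it by 0.4 kcal/mol in SMD: both count as about the same as in the gas phase. Toluene lowers the barrier by 0.1 kcal/mol in the conductor-like model and raises it by 0.5 kcal/mol in SMD: both count as about the same as in the gas phase. In the conductor-like model the barrier comes out about the same in acetonitrile and in toluene: 0.0 kcal/mol apart. Charges are IAO charges. The labelled atoms are C2, C4, C1 and C8, the carbons of the cyclobutene as drawn, and at them C2-C8 breaks, C2-C4 and C1-C8 rise to double bonds, and C4-C1 drops to a single bond. At the transition state the labelled atoms bear about as much charge, signs aside, as at the reactant end of the path. Of every 100 steps computed alike whose labelled atoms bear about as much charge, signs aside, at the transition state, acetonitrile in the conductor-like model lowers the barrier in 48, leaves it about the same in 35 and raises it in 17: this step is one of the 35 with about the same barrier; in SMD acetonitrile leaves this step's barrier about the same.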